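`CC(=O)O[C:2]1=[CH:9][CH:8]=[CH:4][C@H:7]1[SiH:3](C)C`

An acetoxy group sits on C2 of a five-membered carbon ring, and a dimethylsilyl group sits on C7, the ring carbon bonded directly to C2. The reaction as drawn is `CC(=O)O[C:2]1=[CH:9][CH:8]=[CH:4][C@H:7]1[SiH:3](C)C>>CC(=O)O[C:2]1=[CH:7][C@H:4]([SiH:3](C)C)[CH:8]=[CH:9]1`. As drawn, from left to right, this step is a [1,5]-sigmatropic shift of a silyl group around a cyclopentadiene ring. In the reactant C7 is the one saturated ring carbon: it carries one hydrogen and the silicon Si3, and it is bonded to C2 and C4 in the ring. The other four ring carbons form the diene, with double bonds C9-C2 and C4-C8 joined through the single bond C8-C9. C2 carries the acetate oxygen and no hydrogen, while C9, C8 and C4 carry one hydrogen each. Si3 carries one hydrogen and two methyl groups, and all three stay on it from left to right. The acetoxy group stays on C2 as well. At silicon, Si3-C7 breaks and Si3-C4 forms: the silyl group leaves C7 for C4, the ring carbon next to it. In the ring, C9-C2 drops to a single bond and C4-C8 drops to a single bond. C7-C2 rises to a double bond and C8-C9 rises to a double bond. What is new in the product is a diene with its double bonds at C7-C2 and C8-C9, and a saturated ring carbon at C4 that carries one hydrogen and the silyl group. C7 keeps its hydrogen, and the acetoxy carbon C2 and the silyl-bearing carbon C4 now stand on either side of it. On geometries from B3LYP-D3(BJ)/def2-SVP throughout: electronic energies in the gas phase, with barriers from the reactant at its lowest located minimum. At B3LYP-D3(BJ)/def2-SVP this step's barrier is 15.4 kcal/mol, at B3LYP-D3(BJ)/def2-TZVP 15.9 kcal/mol: a move by +0.5 kcal/mol. For that change the class's median is -0.1 kcal/mol over 212 steps computed alike; eight of ten lie between -0.5 kcal/mol and +0.3 kcal/mol; this step lies over the upper end of that span. The class's median move, -0.1 kcal/mol, is small: what counts on a next step of this class computed alike is the allowance: the barrier at B3LYP-D3(BJ)/def2-SVP with the median added came within 0.4 kcal/mol of the barrier at B3LYP-D3(BJ)/def2-TZVP in eight of ten or more of these steps. Tried on this step: 15.3 kcal/mol expected, 15.9 kcal/mol found at B3LYP-D3(BJ)/def2-TZVP: off by 0.6 kcal/mol, outside the allowance.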